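The bonds to be made and undone can be read from the reaction as drawn, `CC[N+:6](=[CH2:8])[O-:7].COC(=O)[C:4](C(F)(F)F)=[O:3]>>CC[N:6]1[CH2:8][O:3][C@@:4](C(=O)OC)(C(F)(F)F)[O:7]1`. The step drawn here, read from left to right, is a 1,3-dipolar cycloaddition of a nitrone to a carbonyl group. Two molecules stand on the left side. The nitrone `CC[N+:6](=[CH2:8])[O-:7]` has a positive formal charge on N6 and a negative formal charge on O7, and N6 also carries an ethyl group and a double bond to the methylene carbon C8. N6 is the middle atom of the dipole, and its two reacting ends are C8 and O7. The carbonyl partner `COC(=O)[C:4](C(F)(F)F)=[O:3]` reacts through the double bond between O3 and C4. At C4 sit a trifluoromethyl group and a methoxycarbonyl group, whose ester carbonyl is a separate group from the reacting one. One molecule stands on the right side, `CC[N:6]1[CH2:8][O:3][C@@:4](C(=O)OC)(C(F)(F)F)[O:7]1`. Two bonds form in this step: C8-O3 joins the methylene end of the nitrone to the oxygen of the reacting carbonyl group, and O7-C4 joins the oxygen end of the nitrone to the carbon of that group. C8-N6 drops to a single bond, and O3-C4 drops to a single bond. The new five-membered ring consists of N6, C8, O3, C4 and O7, with one nitrogen, two oxygens and two carbons. N6 and O7 carry no formal charge in the product. C4 has three neighbours in the carbonyl partner and four different neighbours in the product. It is a stereocentre there, drawn in a single configuration. A single level serves throughout, B3LYP-D3(BJ)/def2-SVP in the gas phase, for geometries and harmonic frequencies too; both reaction energies are taken between the separate, relaxed molecules of the two sides, the reactant side's energy being taken off the product side's; the class is one in which two molecules become one. The electronic reaction energy of this step, -25.4 kcal/mol, becomes -21.9 kcal/mol with zero-point energy: the correction amounts to +3.5 kcal/mol. Every vibration keeps some energy even at absolute zero, its zero-point energy; two molecules end as one, so free motion has turned into further vibrations, and the product side holds more zero-point energy. Over all 22,029 computed steps in which two molecules become one, whatever their class, none larger than 28 non-hydrogen atoms, the median of the corrections is +4.5 kcal/mol and four in five fall between +3.4 kcal/mol and +5.6 kcal/mol; where no class is known, add 4.5 kcal/mol to the electronic reaction energy and keep a margin of 1.1 kcal/mol. That margin comes from the classes counted, most of them cycloadditions, and holds less often outside them. Counting this class alone, 36 steps give a median correction of +3.9 kcal/mol, four in five between +3.4 kcal/mol and +4.5 kcal/mol; this step lies inside that range. The finer rule puts the reaction energy with zero-point energy of a further step of the class at its electronic reaction energy plus 3.9 kcal/mol, margin 0.6 kcal/mol (how far that range reaches from its median); such a margin covers the correction alone and says nothing of how accurate either reaction energy is. On this step, by the count of molecules alone, -25.4 kcal/mol plus 4.5 kcal/mol gives -20.9 kcal/mol, 1.0 kcal/mol from the computed -21.9 kcal/mol: inside the count's margin of 1.1 kcal/mol. The class's rule on this step: -25.4 kcal/mol plus 3.9 kcal/mol gives -21.5 kcal/mol, 0.4 kcal/mol from the computed -21.9 kcal/mol, inside the class's margin of 0.6 kcal/mol; here the class's rule comes nearer.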